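Question: what does the step `CC1(C#N)CC[C:2](=[O+:3][O-:8])CC1>>CC1(C#N)CC[C:2]2(CC1)[O:3][O:8]2` do to its bonds, and how high is its barrier?

Answer: C2-O8 has to form, and C2-O3 drops to a single bond. As drawn, no bond has to break. As drawn, from left to right, this step is a closure of a carbonyl oxide to a dioxirane.

In the reactant, C2 is double-bonded to O3, which carries a formal positive charge. O3 is singly bonded to O8, which carries a formal negative charge. Both formal charges are gone in the drawn product, which has a three-membered ring of one carbon and two oxygens, spiro-joined to the six-membered carbocycle. Two ring methylene groups flank C2. The methyl and cyano groups both sit on the ring carbon three bonds from C2 in either direction, so neither stands on an atom that changes its bonding.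

By bond order is meant the Wiberg bond order in the IAO basis, by charge the IAO charge, at B3LYP-D3(BJ)/def2-SVP. Three questions arise from the drawing. How far has C2-O8 closed at the transition state? What has become of C2-O3 there? Does charge shift at O8 and C2 on the way?

The optimised saddle point has a single imaginary frequency of 453i cm-1. The forming bond stands with C2-O8 at 2.02 Å at the transition state, against C2-O8 at 1.40 Å at the product end of the path. Electronically, this structure has a C2-O8 bond order of 0.35 at the transition state, and C2-O8 has covered 6% of the way to its product bond order. The partner bond appears with a C2-O3 bond order of 1.35. This is an early transition state, and the path has a single stage.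

Now the charges, taken atom by atom. O8 carries -0.45 e on O8 at the reactant end of the path and -0.44 e on O8 at the transition state. The carbon partner carries 0.29 e on C2 at the reactant end of the path and 0.43 e on C2 at the transition state.

How high is the climb to this saddle point? Unless something else is named, an energy here is a free energy (harmonic, 1 atm) at ωB97M-V/def2-TZVP on geometries from B3LYP-D3(BJ)/def2-SVP in the gas phase and a barrier is counted from the reactant at its lowest located minimum. In the calculation, keeping the structures of the saddle point and of the minima on both sides as B3LYP-D3(BJ)/def2-SVP gave them, the barrier in free energy (harmonic, 1 atm) above the reactant at its lowest located minimum in the gas phase is 21.5 kcal/mol at B3LYP-D3(BJ)/def2-SVP, 20.6 kcal/mol at B3LYP/6-31G(d), 20.8 kcal/mol at M06-2X/6-31G(d), 21.7 kcal/mol at PBE0-D3(BJ)/def2-TZVP and 18.4 kcal/mol at ωB97M-V/def2-TZVP.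

Does a surrounding continuum alter the height? The calculation finds that going from the gas phase to the SMD (solvation model based on density) continuum model of acetonitrile at B3LYP-D3(BJ)/def2-SVP, in electronic energy, raises the barrier, counted from the reactant at its lowest located minimum, by 1.3 kcal/mol. For the other solvent treated, going from the gas phase to the SMD (solvation model based on density) continuum model of toluene at B3LYP-D3(BJ)/def2-SVP, in electronic energy, moves the barrier, counted from the reactant at its lowest located minimum, by 0.6 kcal/mol: the two values count as about the same.

Where does the step end? The closure ends with a -25.1 kcal/mol reaction energy in free energy (harmonic, 1 atm) between the reactant and the product, each at its lowest located minimum at ωB97M-V/def2-TZVP//B3LYP-D3(BJ)/def2-SVP in the gas phase.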